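`C[NH:7][CH:2](C)[CH3:6].[H]/[N:5]=[N:3]/N`

N7 of the amine carries a methyl group and H7, and its neighbour C2 carries a hydrogen and two methyl groups, one of which is labelled C6. In the partner, N5 bears a hydrogen and is doubly bonded to N3, and N3 bears an amino group. The reaction as drawn is `C[NH:7][CH:2](C)[CH3:6].[H]/[N:5]=[N:3]/N>>C/[N:7]=[CH:2]\C.N[N:3]([NH2:5])[CH3:6]`.

Which bonds must change? The N5-H7 bond forms and the C6-N3 bond forms, while H7-N7 breaks and C6-C2 breaks. C2-N7 rises to a double bond and N3-N5 drops to a single bond. The six atoms H7, N7, C2, C6, N3 and N5 make up a ring at the transition state. The group that moves on the carbon side is a methyl group, and the atom that moves on the nitrogen side is a hydrogen. On the right of the arrow stand an imine and a compound in which N3 carries the methyl group, the amino group and N5.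

What should such a double shift cost? From the structures one would expect the hydrogen transfer to be cheap. The forecaster reasoned that N7 would act as a basic amine nitrogen. It expected N5 to offer a lone pair. A hydrogen moving between two nitrogens should need little distortion. The forecaster reasoned that the heavy-atom part would be the expensive one. It expected the methyl group to pass through a three-coordinate arrangement between carbon and nitrogen. The forecaster thought the carbon-carbon bond strong and unpolarised. The methyl groups on C2 should help only weakly. The amino group should make N3 a modest acceptor. The barrier was thought to rest on this heavy-atom motion.

In what sequence should the bonds move? The forecaster reasoned that the hydrogen would move easily. That motion should build negative charge on N7 and loosen C6-C2. The forecaster concluded that N5-H7 would form ahead of the cleavage of C6-C2. The formation of C6-N3 should come with that cleavage.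

Where should the saddle lie, and what shape should the path have? The forecaster judged that the hard heavy-atom rearrangement would dominate the transition state. It concluded that the transition state would be late. The forecaster expected the path through its single saddle to run in two stages.

Two conventions come first. What follows is electronic energy at B3LYP-D3(BJ)/def2-SVP in the gas phase wherever nothing else is named, with each barrier counted from the complex of the two partners. Charges are IAO charges and bond orders are Wiberg bond orders in the IAO basis.

Where does the transition state lie? The transition state lies at 46% of the stretch of the path in which the bonds change. The atoms to watch there are H7 and C6, each passing from one partner to the other. 46% into the stretch of the path in which the bonds change, the electronic energy at B3LYP-D3(BJ)/def2-SVP in the gas phase stands at 86.6 kcal/mol above the complex of the two partners; N5-H7 is 1.13 Å long (bond order 0.64), C6-N3 is 2.40 Å long (0.35), H7-N7 is 1.49 Å long (0.27), C6-C2 is 2.42 Å long (0.33). The blind forecast that the transition state would be late holds: judged by how far the bond changes have come, the transition state is late.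

How do the bonds stand against one another at that point? At the transition state, H7-N7 and N5-H7 are about equally far along, and at the transition state, N5-H7 is further along than C6-N3. C6-C2 is further along than C6-N3 at the transition state.

How high is that saddle? The climb to it comes out as a barrier of 86.6 kcal/mol in electronic energy above the complex of the two partners at B3LYP-D3(BJ)/def2-SVP in the gas phase. Beside it stands a barrier of 96.1 kcal/mol in electronic energy above the complex of the two partners at ωB97M-V/def2-TZVP//B3LYP-D3(BJ)/def2-SVP in the gas phase. The blind forecast of 55.0 kcal/mol for the barrier in electronic energy above the complex of the two partners at B3LYP-D3(BJ)/def2-SVP in the gas phase was 31.6 kcal/mol too low.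

Do the bonds change together or one after the other? Along the path N5-H7 changes before C6-N3, and along the path C6-C2 changes before C6-N3. The formation of C6-N3 thus trails the cleavage of C6-C2, rather than coming with it as the forecaster expected. Along the path C6-N3 lags behind H7-N7, while along the path H7-N7 and N5-H7 change together. As places on the path, N5-H7 is half changed at 40% of the stretch of the path in which the bonds change, and C6-N3 is half changed at 56% of that stretch. Now the hydrogen against the methyl group. The blind forecast that N5-H7 would change before C6-C2 along the path stays open: the calculation does not settle it.

And the shape of the path? The forecast that the path would run in two stages does not hold: along the path the bonds change in one stage.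

Past the saddle, the same four bonds are the ones to read again. 98% into the stretch of the path in which the bonds change, the electronic energy at B3LYP-D3(BJ)/def2-SVP in the gas phase stands at 55.8 kcal/mol above the complex of the two partners; N5-H7 is 1.03 Å long (bond order 0.84), C6-N3 is 1.68 Å long (0.91), H7-N7 is 1.84 Å long (0.08), C6-C2 is 2.78 Å long (0.01). At 98% of that stretch the path is not yet at its end: the energy there lies 28.0 kcal/mol above the minimum at the product end of the path. The step carries a reaction energy of 27.8 kcal/mol in electronic energy between the minima at the two ends of the path at B3LYP-D3(BJ)/def2-SVP in the gas phase.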